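Note to self: how does a four-atom ring of carbons let `C=C(C)/C(N)=C\C(C)=O` split into two molecules, and what does that cost?

Read the structures first. With labels the reactant is `C=[C:9](C)/[C:7](N)=[CH:5]\[C:2](C)=O`. C9 is the substituted carbon of the isopropenyl group and is bonded to C7. C7 carries the amino group and is double-bonded to C5. C5 bears one hydrogen and is bonded to C2, the carbonyl carbon of the acetyl group. So the chain runs C9, C7, C5, C2. The products are `C=[C:9](C)[C:2](C)=O` and `N[C:7]#[CH:5]`. In the first one C9 is bonded directly to C2; in the second, C7 and C5 are left alone with each other and drawn with a triple bond. Bookkeeping: C2-C9 forms, C7-C9 breaks, C2-C5 breaks. The two-carbon unit in the middle is cut out, and the two outer carbons join. The reacting atoms C9, C7, C5 and C2 make a ring of four at the saddle point.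

Questions to carry forward. What are the three distances in that ring? Which of the changing bonds has come how far? How high is the barrier, and where do the products sit?

The saddle point and the energies are the RGD1 data set's: electronic energies at B3LYP-D3/TZVP in the gas phase, each side as the set optimised it, each molecule on its own. The set assigned the saddle point to this reaction with a trained classifier and reports no path followed from it at a DFT level. Bond orders (Wiberg, IAO basis) and IAO charges are ours, at B3LYP-D3(BJ)/def2-SVP on the set's geometries.

Geometry of the ring: the optimised saddle point has C2-C9 at 1.77 Å and C7-C9 at 2.15 Å and C2-C5 at 1.55 Å at the transition state. Next, the shares of change in bond order for the two bonds that break: C7-C9 has made 73% of its change in bond order, and C2-C5 has made 14% of its change in bond order. For the new bond, C2-C9 has made 65% of its change in bond order. Comparing the two bonds at C2: C2-C9 is further along than C2-C5 at the transition state. The C7-C5 unit is worth a look too, and the calculation shows C7-C5 with a bond order of 1.94 at the transition state. How evenly is the change spread? The number for that is a synchronicity of 0.64 at the transition state.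

Now the energies. The climb comes out as a barrier of 98.7 kcal/mol above the reactant. For the two sides, the calculation finds a reaction energy of 46.9 kcal/mol. The way back has a 51.8 kcal/mol reverse barrier above the separate products.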